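What sits at the reacting atoms of `C[N+:7]([CH-:2][C:3](C(F)(F)F)=[CH2:5])=[CH2:4]>>C[N:7]1[CH:2]=[C:3](C(F)(F)F)[CH2:5][CH2:4]1`? C4 and C5 are both methylene ends, each with two hydrogens and a double bond. C4 is double-bonded to N7, which also carries a methyl group and the formal positive charge. C5 is double-bonded to C3, and C3 carries the trifluoromethyl group. C2, with one hydrogen and the formal negative charge, links N7 to C3.

The step drawn here, read from left to right, is a 1,5-electrocyclisation of a C-vinyl azomethine ylide.

What is the molecule on each side? On the left stands an open chain, the ylide `[CH2:5]=[C:3]([CH-:2][N+:7](=[CH2:4])C)C(F)(F)F`, with a methylene end at each terminus. On the right stands `C[N:7]1[CH:2]=[C:3](C(F)(F)F)[CH2:5][CH2:4]1`, a neutral five-membered ring of one nitrogen and four carbons, with one double bond in it. Its ring runs N7, C2, C3, C5, C4.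

Which bonds are new, and which are gone? C4-C5 forms, and this new bond closes the ring. No bond breaks outright. N7-C4 drops to a single bond, and C3-C5 drops to a single bond. C2-C3 rises to a double bond. The formal charges on N7 and C2 are gone on the product side.

The geometries come from B3LYP-D3(BJ)/def2-SVP and stay the same at both levels; a reaction energy is the difference between the reactant and the product, each at its lowest located minimum; the energies are electronic, in the gas phase. This step's reaction energy reads -41.1 kcal/mol at B3LYP-D3(BJ)/def2-SVP and -38.3 kcal/mol at B3LYP-D3(BJ)/def2-TZVP; the shift is +2.8 kcal/mol. For this class (124 counted steps), shifts run from +2.3 kcal/mol to +3.9 kcal/mol in eight cases of ten, with a median of +2.9 kcal/mol; this step, one of those counted, lies inside that span. As to a further step of the class, the class's rule gives that step's reaction energy at B3LYP-D3(BJ)/def2-TZVP as the one at B3LYP-D3(BJ)/def2-SVP plus 2.9 kcal/mol, usually to within 1.0 kcal/mol (how far that span reaches from its median); such a margin covers the move from one level to the other and says nothing of the error left at the second. Worked on this step, -41.1 kcal/mol plus 2.9 kcal/mol makes -38.2 kcal/mol; at B3LYP-D3(BJ)/def2-TZVP the calculation gives -38.3 kcal/mol; the two values lie 0.1 kcal/mol apart, inside the margin.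

How often such an estimate holds was counted on some computed cases of the class; for further cases it may hold less often.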